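Take the step as drawn, `[CH:9]#[N+:3][NH-:2].c1ccc(/[CH:7]=[N:5]/C2CC2)cc1>>c1ccc([C@@H:7]2[NH:2][N:3]=[CH:9][N:5]2C2CC2)cc1`, and you see what has to be made: C9-N5 and N2-C7, two new bonds. What has to be broken? No bond is lost outright. N5-C7, drawn double on the left, drops to a single bond, and C9-N3, drawn triple, ends as the double bond of the product ring.

The step drawn here, read from left to right, is a 1,3-dipolar cycloaddition of a nitrile imine to an imine. Partner A is `[CH:9]#[N+:3][NH-:2]`, which bears N2, N3 and C9, and partner B is `[CH:7](=[N:5]\C1CC1)/c1ccccc1`, which bears N5 and C7.

Now look at what sits on the reacting atoms. C7 carries a phenyl ring and one hydrogen, N5 carries a cyclopropyl ring, C9 carries one hydrogen, and N2 carries one hydrogen. In partner A, N3 bears the formal positive charge and N2 the formal negative one. Count round the product ring and you meet five atoms: N2, N3, C9, N5 and C7. So take some questions along. How far apart are the atoms that must bond at the saddle point? How far has each new bond come there? Which partner gives up electrons on the way?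

Start with the distances. The optimised structure has lengths of 2.05 Å for C9-N5 and 2.47 Å for N2-C7 at the transition state. In the finished ring you have C9-N5 at 1.39 Å at the product end of the path and N2-C7 at 1.48 Å.

For the progress of the bonds you need a yardstick: charges are IAO charges and bond orders are Wiberg bond orders in the IAO basis, at B3LYP-D3(BJ)/def2-SVP. How far has each new bond come? C9-N5 has covered 31% of the way to its product bond order at the transition state, and N2-C7 has covered 16% of the way to its product bond order. And the bonds already in place? In the calculation they carry an N5-C7 bond order of 1.63, a C9-N3 bond order of 2.03 and an N3-N2 bond order of 1.45. Where does that put the structure on the path? The saddle point is early.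

Which partner gives up electrons? Partner B has given up 0.08 e of charge at the transition state, and partner A has taken up 0.08 e of charge at the transition state.

Now the height of the climb. Unless the sentence names something else, read every energy as enthalpy at ωB97M-V/def2-TZVP on geometries from B3LYP-D3(BJ)/def2-SVP in the gas phase and every barrier as measured from the separated molecules. The calculation gives a 7.8 kcal/mol barrier in enthalpy above the separated molecules at ωB97M-V/def2-TZVP//B3LYP-D3(BJ)/def2-SVP in the gas phase.

What does it cost to bend each partner into shape? The electronic distortion energy of partner B at B3LYP-D3(BJ)/def2-SVP in the gas phase, 3.7 kcal/mol, is smaller than that of partner A, 15.5 kcal/mol. Set beside these costs stands an electronic interaction energy of -14.6 kcal/mol between the two distorted partners at the transition state at B3LYP-D3(BJ)/def2-SVP in the gas phase.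

And where does the step end? The calculation arrives at a -55.2 kcal/mol reaction energy in enthalpy between the separate, relaxed molecules of the two sides at ωB97M-V/def2-TZVP//B3LYP-D3(BJ)/def2-SVP in the gas phase.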